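`c1ccc([N-:8][N+:2]#[C:5]C2CC2)cc1.FC(F)(F)[C:1]#[N:3]`

Notes to self, starting at the reacting atoms. A phenyl ring sits on N8, a cyclopropyl ring on C5 and a trifluoromethyl group on C1, while N2 and N3 carry no substituent of their own. Drawn out with its labels, the step is `c1ccc([N-:8][N+:2]#[C:5]C2CC2)cc1.FC(F)(F)[C:1]#[N:3]>>FC(F)(F)[c:1]1[n:8](-c2ccccc2)[n:2][c:5](C2CC2)[n:3]1`. As drawn, from left to right, this step is a 1,3-dipolar cycloaddition of a nitrile imine to a cyano group.

The left-hand molecule, `[C:5](#[N+:2][N-:8]c1ccccc1)C1CC1`, is an open chain of three heavy atoms, N8, N2 and C5. It has a formal minus charge on N8, a formal plus charge on N2 and a triple bond between N2 and C5. Its partner, `[N:3]#[C:1]C(F)(F)F`, is a neutral molecule whose reacting part is the cyano group, with C1 triple-bonded to N3.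

The product, `FC(F)(F)[c:1]1[n:3][c:5](C2CC2)[n:2][n:8]1-c1ccccc1`, is one neutral molecule built on a five-membered ring of three nitrogens and two carbons. Round that ring the order is C1, N8, N2, C5, N3. Two bonds form. C5-N3 is new and joins the carbon end of the chain to the nitrogen of the cyano group. N8-C1 is new as well and joins the nitrogen end of the chain to the cyano carbon. The phenyl-bearing nitrogen and the trifluoromethyl-bearing carbon are direct neighbours on the product side. No bond is drawn as breaking: two molecules become one. What is gone is the pair of triple bonds. C5-N2 and N3-C1 are both bonds of the new ring. The formal charges of the chain are gone too.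

Each reaction energy is taken between the separate, relaxed molecules of the two sides; the geometries come from B3LYP-D3(BJ)/def2-SVP and stay the same at both levels; the comparison is of electronic energies in the gas phase. The reaction energy of this step is -87.2 kcal/mol at B3LYP-D3(BJ)/def2-SVP, -78.2 kcal/mol at B3LYP-D3(BJ)/def2-TZVP; the shift is +9.0 kcal/mol. Among the 76 steps counted for this class, the shift has a median of +9.0 kcal/mol, eight of ten from +8.0 kcal/mol to +10.5 kcal/mol; this step is not among those counted; it lies inside that span. On a further step of the class, the estimate of the reaction energy at B3LYP-D3(BJ)/def2-TZVP is the value at B3LYP-D3(BJ)/def2-SVP plus 9.0 kcal/mol, allowing 1.5 kcal/mol, as far as that span reaches from the median; the margin tells how well the one level can stand in for the other in this class, not how accurate either is. On this step -87.2 kcal/mol plus 9.0 kcal/mol gives -78.2 kcal/mol, which is the value computed at B3LYP-D3(BJ)/def2-TZVP to the tenth; if the 9.0 kcal/mol is left out, the gap comes to 9.0 kcal/mol.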